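`C[O:5][C:3][O:2]C.COC[C:1](C(=O)OC)=[CH2:4]`

Student: When somebody quotes "the barrier" for this cyclopropanation, which number do they mean?

Let us start from the bonds. C3-C4 forms and C3-C1 forms, and C4-C1 drops to a single bond. C3 is the carbon of `C[O:5][C:3][O:2]C` that carries the two methoxy oxygens O2 and O5 and nothing else. C1 and C4 are the two carbons of the double bond in `[CH2:4]=[C:1](COC)C(=O)OC`: C4 is the methylene end, and C1 bears the ester group and the methoxymethyl group. Joining C3 to both of them closes the three-membered ring of `COC[C@]1(C(=O)OC)CC1(OC)OC`. The whole change, with its labels, is `C[O:5][C:3][O:2]C.COC[C:1](C(=O)OC)=[CH2:4]>>COC[C@@:1]1(C(=O)OC)[C@:3]([O:5]C)([O:2]C)[CH2:4]1`. In the calculation the ester carbonyl group is s-cis to the reacting C4-C1 double bond at the saddle point.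

Now to your question. There is one saddle point, yet several things stay open when its height is quoted. From which starting point is the height counted? With which method is the energy evaluated? In which surroundings? Each answer yields a number of its own, and each is a correct barrier.

A convention comes before any energy: unless something else is named, an energy here is an electronic energy at ωB97M-V/def2-TZVP on geometries from B3LYP-D3(BJ)/def2-SVP in the gas phase, and a barrier is counted from the separated molecules. Under that convention the calculation gives a barrier in electronic energy above the separated molecules at ωB97M-V/def2-TZVP//B3LYP-D3(BJ)/def2-SVP in the gas phase that comes to 6.2 kcal/mol.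

Take the starting point of the count. What does the same saddle point give when the count begins where the two molecules have already met? That count yields a barrier in electronic energy above the complex of the two partners at ωB97M-V/def2-TZVP//B3LYP-D3(BJ)/def2-SVP in the gas phase that comes to 10.6 kcal/mol.

How far apart do the two zeros lie at the level that supplied the geometries? There, counted from the complex of the two partners the barrier in electronic energy at B3LYP-D3(BJ)/def2-SVP in the gas phase is 7.5 kcal/mol higher than counted from the separated molecules. The depth of the complex is no sharp number here: in a double-zeta basis close partners borrow each other's basis functions, and that lowers both the complex and the transition state by a few kcal/mol against the separated molecules.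

Next, the method. The geometries stay frozen and only the energy is evaluated again: keeping the structures of the saddle point and of the minima on both sides as B3LYP-D3(BJ)/def2-SVP gave them, the barrier in electronic energy above the separated molecules in the gas phase is -2.2 kcal/mol at B3LYP-D3(BJ)/def2-SVP, -2.9 kcal/mol at B3LYP-D3(BJ)/6-31G(d), 0.8 kcal/mol at M06-2X/6-31G(d) and 6.2 kcal/mol at ωB97M-V/def2-TZVP. Two of these can be set against the geometry's own level. For the one, set against B3LYP-D3(BJ)/def2-SVP, B3LYP-D3(BJ)/6-31G(d)//B3LYP-D3(BJ)/def2-SVP moves the barrier, counted from the separated molecules, by 0.7 kcal/mol, which counts as about the same, both in electronic energy in the gas phase. For the other, set against B3LYP-D3(BJ)/def2-SVP, M06-2X/6-31G(d)//B3LYP-D3(BJ)/def2-SVP raises the barrier, counted from the separated molecules, by 3.1 kcal/mol, both in electronic energy in the gas phase.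

Finally, the surroundings, again on the same structures. What does a continuum around the molecules do to the number? For toluene, going from the gas phase to a conductor-like polarizable continuum model of toluene at B3LYP-D3(BJ)/def2-SVP, in electronic energy, raises the barrier, counted from the separated molecules, by 1.6 kcal/mol, and going from the gas phase to the SMD (solvation model based on density) continuum model of toluene at B3LYP-D3(BJ)/def2-SVP, in electronic energy, moves the barrier, counted from the separated molecules, by 0.8 kcal/mol, which counts as about the same. For acetonitrile, going from the gas phase to a conductor-like polarizable continuum model of acetonitrile at B3LYP-D3(BJ)/def2-SVP, in electronic energy, raises the barrier, counted from the separated molecules, by 2.8 kcal/mol, and going from the gas phase to the SMD (solvation model based on density) continuum model of acetonitrile at B3LYP-D3(BJ)/def2-SVP, in electronic energy, raises the barrier, counted from the separated molecules, by 2.4 kcal/mol.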